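At the reactant end of the path stand two molecules, `c1csc([C:8]#[N+:2][O-:7])c1` and `C[C:5]#[C:9]C(F)F`. Drawn as a whole, the reaction is `c1csc([C:8]#[N+:2][O-:7])c1.C[C:5]#[C:9]C(F)F>>C[c:5]1[c:8](-c2cccs2)[n:2][o:7][c:9]1C(F)F`.

In the molecule with the thiophene ring, C8 carries that ring and shares a triple bond with N2, and N2 carries O7. The formal charges are plus on N2 and minus on O7. In the other molecule, C5 carries a methyl group, C9 carries a difluoromethyl group, and C5 and C9 share a triple bond.

Two new bonds have to form, C8-C5 and O7-C9. Each joins an atom of one molecule to an atom of the other: C8 and O7 belong to the molecule with the thiophene ring, C5 and C9 to its partner. As drawn, the product has a five-membered ring that runs C5, C8, N2, O7, C9 and back to C5, with the methyl group on C5, the thiophene ring on C8 and the difluoromethyl group on C9.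

As drawn, from left to right, this step is a 1,3-dipolar cycloaddition of a nitrile oxide to an alkyne.

What follows is electronic energy at B3LYP-D3(BJ)/def2-SVP in the gas phase, with each barrier counted from the complex of the two partners, wherever nothing else is named. Bond orders are Wiberg bond orders in the IAO basis.

The atoms to look at are C8 and C5, and O7 and C9. Where do they stand near the start of the stretch in which the bonds change? 4% of the way along the stretch of the path in which the bonds change, the electronic energy at B3LYP-D3(BJ)/def2-SVP in the gas phase lies 14.8 kcal/mol above the complex of the two partners; C8-C5 measures 2.54 Å (bond order 0.07), O7-C9 measures 2.45 Å (0.07).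

At the transition state the reacting atoms form a ring of five atoms: C5, C8, N2, O7 and C9. How high does this saddle point stand? The calculation gives a 19.1 kcal/mol barrier above the complex of the two partners, in electronic energy at B3LYP-D3(BJ)/def2-SVP in the gas phase. Beside it stands a 20.1 kcal/mol barrier above the complex of the two partners, in electronic energy at ωB97M-V/def2-TZVP//B3LYP-D3(BJ)/def2-SVP in the gas phase.

Where does the transition state lie? The transition state lies at 26% of the stretch of the path in which the bonds change.

What change in bond order have the two forming bonds made at that point? The two forming bonds have made 20% of their change in bond order at the transition state, on average: by that measure (under 40% early, over 60% late) it is early; where it lies on the way, in per cent of the stretch, is another measure. The path has a single stage.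

What do C8-C5 and O7-C9 measure beyond the transition state? 75% of the way along the stretch of the path in which the bonds change, the electronic energy at B3LYP-D3(BJ)/def2-SVP in the gas phase lies 19.9 kcal/mol below the complex of the two partners; C8-C5 measures 1.63 Å (bond order 0.97), O7-C9 measures 1.77 Å (0.78). At 75% of that stretch the path is not yet at its end: the energy there lies 50.3 kcal/mol above the minimum at the product end of the path. The step comes with a -70.2 kcal/mol reaction energy between the minima at the two ends of the path, in electronic energy at B3LYP-D3(BJ)/def2-SVP in the gas phase.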